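`C[CH2:7]C.NO[CH:4]=[O:3]`

Which bonds change in this step, and how high is its barrier?

In this step the bonds change inside a ring of four reacting atoms at the saddle point, C7, C4, O3 and H7, and the reaction as drawn is `C[CH2:7]C.NO[CH:4]=[O:3]>>C[CH:7](C)[CH:4](ON)[OH:3]`. In this step a carbon-carbon bond forms, a hydrogen-oxygen bond forms, a carbon-hydrogen bond breaks and a carbon-oxygen double bond becomes a single bond; the steps of its class, steps that start from two molecules, taken from a public data set and computed anew, all share this pattern of bonds between the same elements. Of a structure only the changing bonds, and which of them have an atom in common, decide on membership; 10 non-hydrogen atoms is the largest member's size.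

Propane brings C7, its central carbon, which bears two methyl groups and two hydrogens, one of them H7. The second molecule brings C4, a formyl carbon: C4 bears one hydrogen, is double-bonded to O3, and is single-bonded to an oxygen whose other neighbour is a nitrogen with two hydrogens. O3 is a carbonyl oxygen with no hydrogen on it as drawn. C7-H7 breaks and H7-O3 forms, which puts H7 on O3. C7-C4 forms, joining the central carbon of propane to the formyl carbon, and C4-O3 drops to a single bond. The product is new in its hydroxyl group and its carbon-carbon link: C4 now bears that hydroxyl, the oxygen bonded to nitrogen, a hydrogen and C7, while C7 bears two methyl groups and one hydrogen.

Measured from the separated molecules, the two barriers share one level, B3LYP-D3(BJ)/def2-SVP, which also gave geometries and harmonic frequencies; each gas counts as ideal, 1 atm, 298.15 K; in this class two molecules meet at the saddle point. A free energy of activation holds more than the electronic barrier: the changes in zero-point energy and thermal enthalpy, and the entropy change times minus the temperature. +9.4 kcal/mol: that is the correction of this step, whose barrier is 75.9 kcal/mol in electronic energy and 85.3 kcal/mol in free energy. +12.1 kcal/mol is the entropy term by itself: where two molecules moved and turned freely, one unit does so at the saddle point, and the rest has become vibration. The class is counted over 86 steps: their median correction is +9.3 kcal/mol, and four in five of them fall between +7.4 kcal/mol and +10.7 kcal/mol; the step told here lies inside that range. An estimate for a further step of the class: its electronic barrier and 9.3 kcal/mol on top, give or take 1.9 kcal/mol; at least four counted steps in five bear that out. For this step the sum is 85.2 kcal/mol, the computed barrier 85.3 kcal/mol: a gap of 0.1 kcal/mol, inside the margin.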